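`c1ccc(O/[CH:1]=[CH:9]/[O:5][CH2:4][C:3]#[CH:7])cc1>>c1ccc(O[C@@H:1]([CH:7]=[C:3]=[CH2:4])[CH:9]=[O:5])cc1`

`N#Cc1ccc(/[CH:1]=[CH:9]/[O:5][CH2:4][C:3]#[CH:7])cc1>>N#Cc1ccc([C@H:1]([CH:7]=[C:3]=[CH2:4])[CH:9]=[O:5])cc1`

The pair shown is made of two reactions of a single class: from left to right as drawn, a propargyl Claisen-type [3,3]-sigmatropic rearrangement to an allene each time.

The phenoxy member and the 4-cyanophenyl member share one chain of six atoms on the left-hand side, running C1, C9, O5, C4, C3, C7, and one set of bond changes between the two sides. In that chain a double bond joins C1 and C9, O5 links C9 to the methylene carbon C4, and a triple bond joins C3 to the terminal carbon C7. On the right-hand side stands an aldehyde whose carbon C9 is bonded to C1, and C1 also bears an allene unit, C7, C3 and C4, ending in a methylene group. The right-hand side has a C1-C7 bond that the left-hand side lacks, and the O5-C4 bond is gone. C9-O5 rises to a double bond, as does C4-C3, and C1-C9 drops to a single bond. C3-C7, triple on the left-hand side, is double on the right-hand side. The group that changes stands on C1, an atom whose bonds change, on both sides of each reaction. In the phenoxy member it is a phenoxy group, bound to C1 through its oxygen. In the 4-cyanophenyl member it is a 4-cyanophenyl group, bound to C1 through a ring carbon, and its cyano group lies on the ring carbon opposite that attachment point.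

A difference of 1.0 kcal/mol or less is too close to call; above that, the lower reaction energy is the more negative or less positive one; right-hand side less left-hand side, taken between the reactant and the product, each at its lowest located minimum: that is either member's reaction energy; at neither level is a structure relaxed again: reactants and products stand as optimised at B3LYP-D3(BJ)/def2-SVP; gas phase and electronic energy are common to the four reaction energies. At B3LYP/def2-SVP the phenoxy member shows a reaction energy of -22.5 kcal/mol, the 4-cyanophenyl member one of -16.7 kcal/mol: the phenoxy member is lower in reaction energy by 5.8 kcal/mol. The reaction energies at B3LYP-D3(BJ)/def2-SVP are -25.3 kcal/mol (the phenoxy member) and -18.9 kcal/mol (the 4-cyanophenyl member); the difference comes to 6.4 kcal/mol, and the lower value belongs to the phenoxy member. Run the 4-cyanophenyl member's reaction forwards and the phenoxy member's backwards, on paper: the energy of that exchange is the 4-cyanophenyl member's reaction energy less the phenoxy member's. Between B3LYP/def2-SVP and B3LYP-D3(BJ)/def2-SVP the shifts in reaction energy are -2.8 kcal/mol for the phenoxy member, -2.2 kcal/mol for the 4-cyanophenyl member; the difference between the two changes by 0.6 kcal/mol, from +5.8 kcal/mol to +6.4 kcal/mol. For this class the count runs over 79 pairs, which draw on 54 reactions: the median shift of a reaction energy is 1.9 kcal/mol in size, the median change of a difference 0.8 kcal/mol; eight in ten differences change by 1.5 kcal/mol or less; for the 72 pairs that can be ranked at B3LYP/def2-SVP, the ranking at B3LYP-D3(BJ)/def2-SVP is the same in 67, reversed in none and too close to call in 5; this pair was itself counted. In the case of one more pair from this class, take the difference at B3LYP-D3(BJ)/def2-SVP to be its value at B3LYP/def2-SVP: within 1.5 kcal/mol of that value eight times out of ten; the ranking is kept in 67 of 72 ranked pairs; one reaction energy alone shifts by 1.9 kcal/mol in the median, at least double the 0.8 kcal/mol of a difference; what is measured is the change of level, not the error of either level. In this pair the difference changes by 0.6 kcal/mol, within the rule's 1.5 kcal/mol; and the phenoxy member keeps the lower reaction energy from B3LYP/def2-SVP to B3LYP-D3(BJ)/def2-SVP.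

How often such an estimate holds was counted on some computed cases of the class; for further cases it may hold less often.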